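The ring of atoms in which the bonds change exists at the saddle point of this reaction: `N#CC[N:4]=[N+:5]=[N-:7].C[C:2](CO)=[CH2:1]>>C[C@@:2]1(CO)[N:7]=[N:5][N:4](CC#N)[CH2:1]1`. It has five members: N4, N5, N7, C2 and C1. As drawn, from left to right, this step is a 1,3-dipolar cycloaddition of an azide to an alkene.

Which molecule holds the three nitrogens? The azide does, as an unbranched chain running N4, N5, N7. N4 bears a methylene group, and that methylene group bears a cyano group. N7 is the terminal atom and bears no substituent. As drawn, N4 has no formal charge, N5 has a formal positive charge and N7 a formal negative charge. N4-N5 and N5-N7 are both drawn as double bonds.

Which molecule holds the two carbons? The alkene does, and it is also a primary alcohol. Its double bond is C1-C2. C1 is a terminal methylene carbon with two hydrogens. C2 has no hydrogen and bears a methyl group and a hydroxymethyl group. These two groups and the cyano group stand outside the five reacting atoms.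

Which bonds change, and between which atoms? Two new bonds join the molecules. N4-C1 forms between the substituted end of the azide and the terminal carbon of the alkene. N7-C2 forms between the terminal nitrogen of the azide and the carbon with the two substituents. N4-N5 drops to a single bond. C1-C2 drops to a single bond. N5-N7 is drawn as a double bond on each side of the arrow.

What is new in the product? It has a five-membered ring of three nitrogens and two carbons, and it carries no formal charges. N4 now bears the cyanomethyl group and two ring bonds. C2 now bears four different groups and is a stereocentre, drawn in one configuration.

B3LYP-D3(BJ)/def2-SVP, gas phase, for energies, geometries and harmonic frequencies alike; in this class two molecules meet at the saddle point, and both barriers count from the separated molecules. Added here is the change in zero-point energy, the energy that a molecule's vibrations keep even at absolute zero. This reaction's barrier: 10.8 kcal/mol in electronic energy, 12.1 kcal/mol with zero-point energy; the correction is +1.3 kcal/mol. Four in five of 470 counted reactions of the class show a correction from +0.9 kcal/mol to +1.4 kcal/mol, median +1.1 kcal/mol. For a further reaction of the class: its electronic barrier plus 1.1 kcal/mol, margin 0.3 kcal/mol: enough in at least four of five counted reactions. Here: 11.9 kcal/mol by the sum, 12.1 kcal/mol by the calculation: 0.2 kcal/mol apart, inside the margin. On the same geometries the more reliable ωB97M-V/def2-TZVP gives this step an electronic barrier of 18.4 kcal/mol.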